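`C[C:7]#[N+:6][O-:4].CO/[CH:9]=[CH:5]/C=O`

In both reactions C5 of the alkene carries an aldehyde group, while C9 carries the group that differs: methoxy in `CO/[CH:9]=[CH:5]/C=O`, trifluoromethyl in `O=C/[CH:5]=[CH:9]/C(F)(F)F`. The other partner in both is `C[C:7]#[N+:6][O-:4]`, with C7 and O4 as its two reacting ends. C7-C9 and O4-C5 form, closing a ring of five atoms. The group that differs therefore sits directly on an atom that gains a bond.

The forecaster assumed that the controlling interaction would be donation from the dipole into the empty orbital of the alkene. The forecaster reasoned that the trifluoromethyl group would pull electron density out of the double bond. Together with the aldehyde it should leave the alkene electron-poor at both ends, and the empty orbital should drop and overlap well with the dipole. The methoxy group was expected to do the opposite. Its lone pair should pass electron density through the double bond into the aldehyde, and the double bond should become less electrophilic. The forecaster argued that donation at C9 would polarise the alkene against the orientation needed here. The forecaster concluded that the trifluoromethyl member would have the lower barrier and guessed a size for the gap.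

What follows is electronic energy at ωB97M-V/def2-TZVP on geometries from B3LYP-D3(BJ)/def2-SVP in the gas phase wherever nothing else is named, with each barrier counted from the separated molecules. As to the order of the two barriers, the blind forecast that the trifluoromethyl member would have the lower barrier holds: the barrier in electronic energy above the separated molecules at ωB97M-V/def2-TZVP//B3LYP-D3(BJ)/def2-SVP in the gas phase for the methoxy member, 17.5 kcal/mol, is higher than that for the trifluoromethyl member, 8.6 kcal/mol. The blind forecast of 3.0 kcal/mol for the gap by which the trifluoromethyl member would lie below the other, both barriers taken in electronic energy above the separated molecules at ωB97M-V/def2-TZVP//B3LYP-D3(BJ)/def2-SVP in the gas phase, came out 5.9 kcal/mol too small. In the calculation, the barrier in electronic energy above the separated molecules at ωB97M-V/def2-TZVP//B3LYP-D3(BJ)/def2-SVP in the gas phase of the methoxy member lies 8.9 kcal/mol above that of the trifluoromethyl member. A second pair of barriers comes from the method used for the geometries: the barrier in electronic energy above the separated molecules at B3LYP-D3(BJ)/def2-SVP in the gas phase for the methoxy member, 12.1 kcal/mol, is higher than that for the trifluoromethyl member, 3.0 kcal/mol.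

The two groups stand on C9. The bond to ask about next is C7-C9 itself. C7-C9 at the transition state of the trifluoromethyl member, 2.17 Å, is longer than that bond at the transition state of the methoxy member, 2.02 Å. On the aldehyde side, O4-C5 at the transition state of the trifluoromethyl member, 2.31 Å, is shorter than that bond at the transition state of the methoxy member, 2.35 Å. For the progress of the bonds, by bond order is meant the Wiberg bond order in the IAO basis, at B3LYP-D3(BJ)/def2-SVP. The mean share of their change in bond order that the two forming bonds have made at the transition state of the trifluoromethyl member, 27%, and that at the transition state of the methoxy member, 32%, are about the same. Along the reaction path, the transition state is early in both members. Bond by bond, at the transition state of the methoxy member, O4-C5 is less advanced than C7-C9. As to how evenly the two forming bonds change, the synchronicity at the transition state of the trifluoromethyl member, 0.80, is larger than that at the transition state of the methoxy member, 0.69. The step ends in the five-membered rings `CO[C@H]1C(C)=NO[C@@H]1C=O` and `CC1=NO[C@H](C=O)[C@H]1C(F)(F)F`, and the reaction energy in electronic energy between the separate, relaxed molecules of the two sides at ωB97M-V/def2-TZVP//B3LYP-D3(BJ)/def2-SVP in the gas phase for the methoxy member, -37.1 kcal/mol, is higher than that for the trifluoromethyl member, -48.3 kcal/mol.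

Does the C7-C9 distance at the transition state go along with the barrier here?

In this pair the lower barrier in electronic energy above the separated molecules at ωB97M-V/def2-TZVP//B3LYP-D3(BJ)/def2-SVP in the gas phase goes with the longer C7-C9 distance at the transition state.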